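`c1coc([C+]([CH:4]=[CH2:6])[CH:1]=[CH2:8])c1>>c1coc(C2=[CH:1][CH2:8][CH2:6][CH+:4]2)c1`

`CC(C)(C)[C+]([CH:4]=[CH2:6])[CH:1]=[CH2:8]>>CC(C)(C)C1=[CH:1][CH2:8][CH2:6][CH+:4]1`

Read from left to right, both reactions drawn here are of one class: each is a 4 pi electrocyclic ring closure of a pentadienyl cation.

What stays the same in both reactions is the five-carbon chain that reacts: C8, C1, an unlabelled central carbon, C4 and C6, joined in that sequence. In the 2-furyl member and in the tert-butyl member alike, the central carbon carries the formal positive charge, with the C1-C8 double bond on one side of it and the C6-C4 double bond on the other. C6 and C8 are the two methylene ends of the chain. The bond changes are also shared. A new bond C6-C8 forms between these ends, and no bond breaks. C1-C8 drops to a single bond, and C6-C4 drops to a single bond. The one group that is changed stands on the central carbon. In the 2-furyl member it is a furan ring, joined through the ring carbon next to its oxygen; in the tert-butyl member it is a carbon bearing three methyl groups. The central carbon is next to C1 and C4, and two bonds away from C6 and from C8. Each product is a five-membered carbon ring that still bears the group. As drawn, the product has a double bond from the group's ring carbon to C1, and the formal positive charge stands on C4.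

Either member's barrier starts from the reactant at its lowest located minimum; the level B3LYP-D3(BJ)/def2-SVP and the gas phase apply to every barrier here; one set of geometries, from B3LYP-D3(BJ)/def2-SVP, serves both kinds of energy, and the harmonic frequencies come from there too; no lower barrier is named where the two lie within 1.0 kcal/mol; a free energy here means 298.15 K and an ideal gas at 1 atm for every molecule. The 2-furyl member's barrier stands at 19.4 kcal/mol and the tert-butyl member's at 7.8 kcal/mol in electronic energy: the two lie 11.6 kcal/mol apart, and the tert-butyl member has the lower barrier. For the 2-furyl member the barrier in free energy is 19.3 kcal/mol, for the tert-butyl member it is 7.9 kcal/mol: the tert-butyl member has the lower barrier, by 11.4 kcal/mol. Between electronic energy and free energy the two barriers move by -0.1 kcal/mol (the 2-furyl member) and +0.1 kcal/mol (the tert-butyl member); the gap, the tert-butyl member's barrier less the 2-furyl member's, goes from -11.6 kcal/mol to -11.4 kcal/mol: a move of 0.2 kcal/mol. Among 45 counted pairs that 32 reactions of the class form, barriers move by 0.1 kcal/mol in the median, gaps by 0.2 kcal/mol, each taken without its sign; in eight of ten pairs the gap moves by 0.7 kcal/mol at most; among the 40 pairs with a called gap in electronic energy the order is the same in free energy for 38, the other way round for none and too close to call for 2; this pair is among those counted. With a further pair of the class in view, what the gap is in electronic energy serves as the estimate in free energy, and eight of ten stay within 0.7 kcal/mol of that; a barrier's own median move, 0.1 kcal/mol, does not exceed a gap's 0.2 kcal/mol; none of these numbers says how accurate the harmonic treatment is. This pair's gap moves by 0.2 kcal/mol, within the allowance of 0.7 kcal/mol; the order of the two holds, with the tert-butyl member the lower in electronic energy as in free energy.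

How often such an estimate holds was counted on some computed cases of the class; for further cases it may hold less often.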